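A: Begin with what the forecaster could see: the drawn reactant and products, the bonds that change, the level, the medium and the question. It saw no number of the calculation, so it had no energy, no length and no bond order to lean on.

B: Then show me what it had in front of it.

A: The step is `C[c:4]1[n:1][n:6][n:7](-c2ccc(-c3ccccc3F)cc2)[n:2]1>>C[C:4]#[N+:2][N-:7]c1ccc(-c2ccccc2F)cc1.[N:1]#[N:6]`.

B: Read the reactant for me.

A: The ring has five atoms: C4, N1, N6, N7 and N2. C4 carries the methyl group. N7 carries a phenyl ring, and that ring bears a second ring with a fluorine on it.

B: And what has to change?

A: Two ring bonds break, C4-N1 and N7-N6. N1 and N6 leave together as dinitrogen, with a triple bond drawn between them. In the other product C4 and N2 are drawn with a triple bond, and N2 stays attached to N7.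

A: The step drawn here, read from left to right, is a loss of dinitrogen from a 2,5-disubstituted tetrazole to a nitrile imine.

B: What did the forecaster make of the climb?

A: The forecaster reasoned that the barrier would be paid by the loss of the ring's stabilization and by stretching two strong bonds at once. The forecaster judged that the substituents would matter modestly and that the fluorine would be too remote to change much.

B: Where did it place the transition state along the path?

A: The forecaster expected the fragments to be much less stable than the ring in enthalpy, and it concluded that the transition state should resemble the products. The transition state should then be late, with both breaking bonds well stretched.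

B: And which of the two bonds should be the longer one there?

A: The forecaster mistook the nitrogen-nitrogen bond, normally the weaker of the two, for the stronger bond, and it reasoned from this that the carbon-nitrogen bond would break ahead of it. C4-N1 should then be the longer of the pair, and N7-N6 should be the shorter.

B: Now the calculation. Start from the ring itself.

A: The optimised reactant has C4-N1 measuring 1.36 Å at the reactant end of the path and N7-N6 measuring 1.33 Å.

B: And the carbon-nitrogen bond at the saddle point?

A: The optimised structure has C4-N1 measuring 1.78 Å at the transition state. The forecast of 2.10 Å for C4-N1 came out 0.32 Å too long.

B: The nitrogen-nitrogen bond?

A: The same structure has N7-N6 measuring 2.19 Å. The forecast of 1.95 Å for N7-N6 came out 0.24 Å too short.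

B: What kind of path connects these structures?

A: The path has a single stage, and the saddle point has a single imaginary frequency of 440i cm-1.

B: What moves in that mode?

A: Of the stretching of the two breaking bonds in the imaginary mode, C4-N1 makes up 88%.

B: Then the energies.

A: Barriers are counted from the minimum at the reactant end of the path; unless something else is named they are given in free energy (harmonic, 1 M), in the gas phase, at ωB97M-V/def2-TZVP//B3LYP-D3(BJ)/def2-SVP.

B: How high is the saddle point?

A: In the calculation, keeping the structures of the saddle point and of the minima on both sides as B3LYP-D3(BJ)/def2-SVP gave them, the barrier in free energy (harmonic, 1 M) above the minimum at the reactant end of the path in the gas phase is 34.7 kcal/mol at B3LYP-D3(BJ)/def2-SVP, 34.1 kcal/mol at B3LYP/6-31G(d), 43.5 kcal/mol at M06-2X/6-31G(d), 41.2 kcal/mol at M06-2X/def2-TZVP and 42.6 kcal/mol at ωB97M-V/def2-TZVP. The blind forecast of 40.0 kcal/mol for the barrier in free energy (harmonic, 1 M) above the minimum at the reactant end of the path at ωB97M-V/def2-TZVP//B3LYP-D3(BJ)/def2-SVP in the gas phase came out 2.6 kcal/mol too low.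

B: What separates the two ends of the path?

A: The step comes with a reaction energy of 10.2 kcal/mol in free energy (harmonic, 1 M) between the minima at the two ends of the path at ωB97M-V/def2-TZVP//B3LYP-D3(BJ)/def2-SVP in the gas phase.

B: Does a surrounding medium shift the barrier?

A: Going from the gas phase to the SMD (solvation model based on density) continuum model of acetonitrile at B3LYP-D3(BJ)/def2-SVP, in electronic energy, raises the barrier, counted from the minimum at the reactant end of the path, by 1.5 kcal/mol. With the other continuum model, going from the gas phase to a conductor-like polarizable continuum model of acetonitrile at B3LYP-D3(BJ)/def2-SVP, in electronic energy, moves the barrier, counted from the minimum at the reactant end of the path, by 0.8 kcal/mol, which counts as about the same.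

B: Turn to the electrons. What do the bonds look like at the saddle point?

A: The bond orders are of Wiberg's kind, in the IAO basis and the charges are IAO charges, at B3LYP-D3(BJ)/def2-SVP. The two breaking bonds show a C4-N1 bond order of 0.54 at the transition state and an N7-N6 bond order of 0.30. Beside them stand a C4-N2 bond order of 1.90 and an N6-N1 bond order of 2.52.

B: What happens at the atom that keeps the aryl group?

A: The calculation has N7 with a charge of 0.15 e at the reactant end of the path and N7 with a charge of -0.18 e at the transition state.

B: How far has each breaking bond come?

A: C4-N1 has covered 60% of the way to its product bond order, and N7-N6 has covered 76% of the way to its product bond order. The two breaking bonds have made 68% of their change in bond order on average, with a synchronicity of 0.88 at the transition state.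

B: Where on the path does the saddle point stand, then?

A: The blind forecast that the transition state would be late holds: the saddle point is late.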